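`C[C:10]1=[CH:9][CH2:2][S:5](=O)(=O)[CH2:3][CH:6]=[C:1]1c1ccco1>>C/[C:10]([CH:9]=[CH2:2])=[C:1](\c1ccco1)[CH:6]=[CH2:3].O=[S:5]=O`

`C[C:10]1=[CH:9][CH2:2][S:5](=O)(=O)[CH2:3][CH:6]=[C:1]1C#N>>C/[C:10]([CH:9]=[CH2:2])=[C:1](\C#N)[CH:6]=[CH2:3].O=[S:5]=O`

One class holds both reactions shown: taken from left to right as drawn, either one is a cheletropic loss of sulfur dioxide from a 2,7-dihydrothiepine 1,1-dioxide to a hexa-1,3,5-triene whose middle double bond is cis along the chain.

The single change between the two structures is the group on C1: a 2-furyl group in the 2-furyl member, a cyano group in the cyano member. On the left-hand side of each reaction stands one molecule, a seven-membered ring that contains a sulfur atom bearing two oxygen atoms. On the right-hand side stand two molecules, an open-chain triene and sulfur dioxide. The bonds change alike in both members. The C2-S5 bond and the C3-S5 bond are gone on the right-hand side, and S5 with its two oxygen atoms forms the sulfur dioxide. In the triene, C2 and C3 are the two methylene ends of the chain. C2-C9 rises to a double bond, and C6-C3 rises to a double bond. C10-C1 also rises to a double bond, in the middle of the chain. C9-C10 drops to a single bond, and C1-C6 drops to a single bond. The changed group therefore sits on an atom whose bonds change. On the left-hand side, C1 carries it at one end of the C1-C6 double bond, two bonds from C3 and three from S5. On the right-hand side, C1 carries it on the middle double bond, C10-C1.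

Reactants and products keep the structures optimised at B3LYP-D3(BJ)/def2-SVP, where their harmonic frequencies are computed as well; the level B3LYP-D3(BJ)/def2-SVP and the gas phase are common to the four reaction energies; two reaction energies within 1.0 kcal/mol of each other are too close to call; otherwise the more negative one is named as the lower; for both members the reaction energy is taken between the separate, relaxed molecules of the two sides, right-hand side less left-hand side; free energy is meant at 298.15 K, with each molecule as an ideal gas at 1 atm; two product molecules have more free motion than the one reactant had, and only the free energy counts that gain of entropy.

The 2-furyl member has a reaction energy of 17.9 kcal/mol in electronic energy, the cyano member one of 10.4 kcal/mol: a difference of 7.5 kcal/mol, and the cyano member lies lower.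

In free energy the reaction energy of the 2-furyl member is 0.2 kcal/mol and that of the cyano member -7.1 kcal/mol: a difference of 7.3 kcal/mol, and the cyano member lies lower.

Run the cyano member's reaction forwards and the 2-furyl member's backwards, on paper: the energy of that exchange is the cyano member's reaction energy less the 2-furyl member's.

As the kind of energy changes, the 2-furyl member's reaction energy shifts by -17.7 kcal/mol, the cyano member's by -17.5 kcal/mol; the difference reads -7.5 kcal/mol in electronic energy and -7.3 kcal/mol in free energy and so changes by 0.2 kcal/mol.

In this class, where 128 pairs of 92 reactions are counted, this change of the kind of energy shifts a reaction energy by 17.9 kcal/mol and the difference within a pair by 0.3 kcal/mol, median sizes; in eight pairs out of ten the difference changes by at most 0.7 kcal/mol; ranking is possible in electronic energy for 82 pairs: in free energy the ranking comes out the same in 75, opposite in none, too close to call in 7; this pair is part of that count.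

On a further pair from this class, the difference in electronic energy is kept as the estimate in free energy, with 0.7 kcal/mol either way covering eight cases out of ten; the ranking is kept in 75 of 82 ranked pairs; the 0.3 kcal/mol of a difference compares with 17.9 kcal/mol for a reaction energy on its own: at least double; the 0.7 kcal/mol reflects how the differences scatter, not how accurate the harmonic treatment is.

This pair: a change of 0.2 kcal/mol in the difference, within the 0.7 kcal/mol that covers eight pairs in ten; the ranking is the same both times: the cyano member lies lower in electronic energy and in free energy.

How often such an estimate holds was counted on some computed cases of the class; for further cases it may hold less often.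

B3LYP-D3(BJ)/def2-SVP puts the electronic reaction energies too low: on the same geometries ωB97M-V/def2-TZVP gives +25.7 kcal/mol for the 2-furyl member and +18.4 kcal/mol for the cyano member.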